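`C[C:4](C)=[N+:9]=[N-:8].COC(=O)O[CH:7]=[C:1](C)C`

The diazo carbon C4 of `C[C:4](C)=[N+:9]=[N-:8]` carries two methyl groups and is bonded to N9, and N8 stands at the end of the chain. In `COC(=O)O[CH:7]=[C:1](C)C`, C7 of the double bond C7-C1 bears one hydrogen and a carbonate oxygen, whereas C1 bears two methyl groups. The step joins these two molecules: `C[C:4](C)=[N+:9]=[N-:8].COC(=O)O[CH:7]=[C:1](C)C>>COC(=O)O[CH:7]1[C:4](C)(C)[N:9]=[N:8][C:1]1(C)C`. The step drawn here, read from left to right, is a 1,3-dipolar cycloaddition of a diazo compound to an alkene.

C4-C7 forms between the diazo carbon and the carbon bearing the carbonate oxygen, and N8-C1 forms between the terminal nitrogen and the carbon bearing two methyl groups. C4-N9 drops to a single bond, and C7-C1 drops to a single bond as well. The drawn product holds a five-membered ring made up of C7, C4, N9, N8 and C1. At the saddle point, the reacting atoms form a ring of five atoms. That saddle point and the minima on both sides were optimised at B3LYP-D3(BJ)/def2-SVP, and B3LYP/6-31G(d) and ωB97M-V/def2-TZVP enter as single points on those geometries. How high is the barrier at the level of the geometry? What does each of the two single-point levels do to that number, and what becomes of the reaction energy?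

Energies are given in electronic energy at B3LYP-D3(BJ)/def2-SVP in the gas phase and a barrier is counted from the separated molecules, unless something else is named. For the first single-point level, in electronic energy in the gas phase, the change from B3LYP-D3(BJ)/def2-SVP to B3LYP/6-31G(d)//B3LYP-D3(BJ)/def2-SVP raises the barrier, counted from the separated molecules, by 10.1 kcal/mol. For the second, in electronic energy in the gas phase, the change from B3LYP-D3(BJ)/def2-SVP to ωB97M-V/def2-TZVP//B3LYP-D3(BJ)/def2-SVP raises the barrier, counted from the separated molecules, by 3.5 kcal/mol. Level by level, one set of structures, the saddle point and the minima on both sides as optimised at B3LYP-D3(BJ)/def2-SVP, gives a barrier in electronic energy above the separated molecules in the gas phase of 9.4 kcal/mol at B3LYP-D3(BJ)/def2-SVP, 19.5 kcal/mol at B3LYP/6-31G(d) and 12.9 kcal/mol at ωB97M-V/def2-TZVP.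

The two sides of the drawn equation can also be set against each other. The optimised minima yield a reaction energy that comes to -35.6 kcal/mol in electronic energy between the separate, relaxed molecules of the two sides at B3LYP-D3(BJ)/def2-SVP in the gas phase. Next comes a reaction energy that comes to -27.9 kcal/mol in electronic energy between the separate, relaxed molecules of the two sides at B3LYP/6-31G(d)//B3LYP-D3(BJ)/def2-SVP in the gas phase. The remaining single-point level yields a reaction energy that comes to -43.8 kcal/mol in electronic energy between the separate, relaxed molecules of the two sides at ωB97M-V/def2-TZVP//B3LYP-D3(BJ)/def2-SVP in the gas phase.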